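Read from the left, `CN1[CH2:1][C:7](c2ccccc2F)=[C:2](C)[CH2:5]1>>Cn1[cH:1][c:7](-c2ccccc2F)[c:2](C)[cH:5]1.[H][H]` has a different group at each end of its double bond: C7 bears a fluorophenyl group, with the fluorine on the phenyl carbon next to the point of attachment, and C2 bears a methyl group. C1 and C5 carry no group beyond hydrogen. Each is a methylene carbon bonded to the ring nitrogen, which bears a methyl group of its own. C1 is bonded to C7, so the fluorophenyl group stands on its neighbour; C5 is bonded to C2, so the methyl group stands on its neighbour. Going round the ring from the nitrogen, the atoms run C1, C7, C2, C5 and back to the nitrogen.

The step drawn here, read from left to right, is a loss of dihydrogen from a five-membered ring (a 1,4-elimination across the ring).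

Which hydrogens leave? Each methylene carbon holds two hydrogens, and one from each departs: H1 from C1 and H5 from C5. The bonds H1-C1 and C5-H5 break, and the new bond H1-H5 forms. That new bond is the dihydrogen molecule `[H][H]`.

What happens to the carbon skeleton? The ring keeps all its atoms in the same sequence, and no bond between ring atoms is cut or newly made. In the reactant the double bond lies between C7 and C2, and C1-C7 and C2-C5 are single bonds. In the product as drawn, C1-C7 rises to a double bond, C2-C5 rises to a double bond, and C7-C2 drops to a single bond, all in the same step.

What becomes of the nitrogen and the groups? The nitrogen keeps its methyl group and its two ring neighbours, C1 and C5. The product `C[c:2]1[cH:5]n(C)[cH:1][c:7]1-c1ccccc1F` is a pyrrole with the fluorophenyl group on C7 and the methyl group on C2, and C1 and C5 each hold one hydrogen.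

How many molecules come out? One reactant gives two products, the pyrrole and dihydrogen, and neither side carries a formal charge.

How far a bond has come means the share that it has made of its change in Wiberg bond order between the path's two ends; energies are electronic, at B3LYP-D3(BJ)/def2-SVP, in the gas phase, counted from the minimum at the reactant end of the path. 45.6 kcal/mol up to the saddle point, +4.2 kcal/mol from end to end of the path. The saddle point in numbers: H1-H5 1.11 Å (bond order 0.40), H1-C1 1.49 Å (bond order 0.49) and C5-H5 1.52 Å (bond order 0.46). At the saddle point the three forming and breaking bonds have come 46% of their way on the mean; its class, 128 steps computed alike, has a median of 47%, with eight of ten from 45% to 55%: this step lies at the lower edge of that span, within a point of its end. Cut in two at their median reaction energy, +10.1 kcal/mol, these steps part so: the less uphill half has its saddle points at a median of 45%, the other half at 48%: in this class the bonds have come less far at the saddle points of the less uphill steps; this step is of the less uphill half. Its class beside two others computed alike, in the order of their median reaction energies; each gives that median and the median of how far the bonds have come at the saddle points: 166 steps of the kind an intramolecular Diels-Alder reaction: -36.3 kcal/mol, 35%; 94 steps of the kind a six-electron ring closure of a dienylketene to a cyclohexa-2,4-dienone: -28.2 kcal/mol, 28%; this step's own class, 128 steps: +10.1 kcal/mol, 47%. On a next step of this step's class allow for 8 points to either side of the class's median: eight of ten or more of its steps lie within that; less far the less uphill that next step is.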